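Look first at the groups around the reacting atoms in this reaction: `C/[C:1](=[CH:6]/[C:2](c1c(F)c(F)c(F)c(F)c1F)=[O:5])[O:7][SiH3:9]>>C[C:1](/[CH:6]=[C:2](/c1c(F)c(F)c(F)c(F)c1F)[O:5][SiH3:9])=[O:7]`. As drawn, from left to right, this step is a 1,5-shift of a silyl group between the two oxygens of a silyl enol ether of a 1,3-dicarbonyl compound.

What sits on the reacting atoms in the reactant, then? C1 carries a methyl group, and it is joined to O7 by a single bond and to C6 by a double bond. O7 holds the silyl group, and you can read off that its silicon, Si9, bears three hydrogens besides O7. C6 stands between C1 and C2 and carries one hydrogen. C2 carries a pentafluorophenyl ring and is double-bonded to O5. What is on that ring? Five fluorine atoms, one on each ring carbon apart from the carbon attached to C2. O5 is bonded to C2 alone. So you have two different ends to the chain: a methyl group and a silylated oxygen at C1, and the fluorinated ring and a free carbonyl oxygen at C2.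

Which bonds change? Take silicon to begin with: O7-Si9 breaks and O5-Si9 forms. Those are the two bonds lost and made outright. And the chain between the two oxygens? C1-O7 rises to a double bond, which gives C1 a carbonyl oxygen beside its methyl group. C6-C1 drops to a single bond, and C2-C6 rises to a double bond. O5-C2 drops to a single bond, and C2 now bears the silylated oxygen beside its fluorinated ring.

On geometries from B3LYP-D3(BJ)/def2-SVP throughout: electronic energies in the gas phase, with barriers from the reactant at its lowest located minimum. 6.6 kcal/mol at M06-2X/def2-TZVP, 5.9 kcal/mol at ωB97M-V/def2-TZVP: this step's barrier moves by -0.7 kcal/mol between the two. Eight of ten of the 49 steps of its class computed alike show a move between -1.9 kcal/mol and -0.8 kcal/mol, with a median of -1.4 kcal/mol: this step lies over the upper end of that span. Add the class's median to a barrier at M06-2X/def2-TZVP: in eight of ten or more of these steps the sum lay within 0.6 kcal/mol of the barrier at ωB97M-V/def2-TZVP; on a next step of the class allow for as much. Held against this step: the sum, 5.2 kcal/mol, lies 0.7 kcal/mol from the barrier at ωB97M-V/def2-TZVP, 5.9 kcal/mol: outside the allowance.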